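The first reactant, `C[c:3]1[cH:6][cH:5]c(=O)o[cH:4]1`, is a six-membered ring that holds one ring oxygen and, next to it, a carbonyl carbon. C4 is bonded to the ring oxygen and carries one hydrogen; its neighbour C3 bears a methyl group. C6 follows C3 in the ring, and C5, which also carries one hydrogen, is joined to the carbonyl carbon. The second reactant, `C[C:2]#[C:8]OC`, is an alkyne: C8 bears a methoxy group and C2 a methyl group. With labels the step reads `C[c:3]1[cH:6][cH:5]c(=O)o[cH:4]1.CO[C:8]#[C:2]C>>CO[C:8]1=[C:2](C)[C@H:5]2C(=O)O[C@@H:4]1[C:3](C)=[CH:6]2`.

Two new bonds are drawn in the product `CO[C:8]1=[C:2](C)[C@@H:5]2[CH:6]=[C:3](C)[C@H:4]1OC2=O`. C5-C2 forms, which joins the methyl-bearing alkyne carbon to the ring carbon beside the carbonyl group. C4-C8 forms, which joins the methoxy-bearing carbon to the ring carbon beside the ring oxygen. In the same step C6-C3 rises to a double bond, while C5-C6 drops to a single bond and C3-C4 drops to a single bond. The triple bond C2-C8 is drawn as a double bond in the product. The lactone group stays in place and now bridges C5 and C4, so the product is bicyclic.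

The saddle point and the minima on both sides of it were optimised at B3LYP-D3(BJ)/def2-SVP in the gas phase; each further level is a single point on those structures. How high is the barrier of this step, and by how much does the number differ when another level evaluates the same stationary points? For the convention of the energies, barriers are counted from the complex of the two partners; unless something else is named they are given in electronic energy, in the gas phase, at B3LYP-D3(BJ)/def2-SVP.

The shifts come before the barriers themselves, and the levels are taken in the order of their names. With the dispersion term left out and another basis set in use, in electronic energy in the gas phase, the change from B3LYP-D3(BJ)/def2-SVP to B3LYP/6-31G(d)//B3LYP-D3(BJ)/def2-SVP raises the barrier, counted from the complex of the two partners, by 1.8 kcal/mol. With only the basis set changed, in electronic energy in the gas phase, the change from B3LYP-D3(BJ)/def2-SVP to B3LYP-D3(BJ)/def2-TZVP//B3LYP-D3(BJ)/def2-SVP raises the barrier, counted from the complex of the two partners, by 1.6 kcal/mol. For the second functional with its own first basis set, in electronic energy in the gas phase, the change from B3LYP-D3(BJ)/def2-SVP to ωB97X-D/6-311+G(d,p)//B3LYP-D3(BJ)/def2-SVP raises the barrier, counted from the complex of the two partners, by 4.0 kcal/mol. For the remaining level, in electronic energy in the gas phase, the change from B3LYP-D3(BJ)/def2-SVP to ωB97X-D/def2-TZVP//B3LYP-D3(BJ)/def2-SVP raises the barrier, counted from the complex of the two partners, by 4.9 kcal/mol.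

What barriers do these shifts correspond to? In the calculation, the barrier in electronic energy above the complex of the two partners in the gas phase, always with the saddle point and the minima on both sides as optimised at B3LYP-D3(BJ)/def2-SVP, comes to 24.6 kcal/mol at B3LYP-D3(BJ)/def2-SVP, 26.4 kcal/mol at B3LYP/6-31G(d), 26.2 kcal/mol at B3LYP-D3(BJ)/def2-TZVP, 28.7 kcal/mol at ωB97X-D/6-311+G(d,p) and 29.5 kcal/mol at ωB97X-D/def2-TZVP.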